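The question: which way round does `C[N-:1][N+:5]#[C:2]C(F)(F)F` add to `C1CC1[CH:8]=[CH2:7]`, and how high is the barrier for each orientation?

Read the structures first. In the three-atom unit, N1 carries the methyl group and a formal negative charge, N5 in the middle carries a formal positive charge, and C2 at the other end carries the trifluoromethyl group. In the alkene, C8 carries the cyclopropyl group and C7 is a bare methylene end. N1 and C2 are the two ends that can bond to the alkene, and C7 and C8 are the two carbons on offer, so two pairings exist.

One path, named substituted carbon at nitrogen, pairs the ends this way: C2-C7 forms and N1-C8 forms. The cyclopropyl-bearing carbon ends up bonded to the methylated nitrogen, and the product is `C[N:1]1[N:5]=[C:2](C(F)(F)F)[CH2:7][C@H:8]1C1CC1`. The other path, named substituted carbon at carbon, swaps the pairing: C2-C8 forms and N1-C7 forms. The cyclopropyl-bearing carbon now ends up bonded to the carbon with the trifluoromethyl group, and the product is `C[N:1]1[CH2:7][C@H:8](C2CC2)[C:2](C(F)(F)F)=[N:5]1`. In both products N1, N5, C2, C7 and C8 make up a ring of five atoms, the N5-C2 triple bond drops to a double bond, and the alkene bond drops to a single bond.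

From the structures alone, one would expect the largest frontier coefficient of the three-atom unit to sit on C2 and that of the alkene to sit on C7. The forecaster reasoned that the trifluoromethyl group would make C2 the electrophilic end. It reasoned that the cyclopropyl group would act as a mild donor and raise the density on C7. The forecaster argued that pairing C2 with C7 and N1 with C8 would therefore give the better matched transition state. It reasoned that the trifluoromethyl group would also get in the way of the cyclopropyl group on C8 if those two carbons bonded, whereas the small methyl group on N1 should tolerate that neighbour. The forecaster reasoned that the gap should stay limited, since the alkene would be only weakly polarised and the cyclopropyl group modest in size. The forecaster expected that the substituted carbon at nitrogen path would have the lower barrier.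

The level is ωB97M-V/def2-TZVP//B3LYP-D3(BJ)/def2-SVP in the gas phase and the energies are given in electronic energy, unless something else is named; a barrier is counted from the separated molecules. For the order of the two barriers: the blind forecast that the substituted carbon at nitrogen path would have the lower barrier holds: the barrier in electronic energy above the separated molecules at ωB97M-V/def2-TZVP//B3LYP-D3(BJ)/def2-SVP in the gas phase on the substituted carbon at carbon path, 7.7 kcal/mol, is higher than that on the substituted carbon at nitrogen path, 6.5 kcal/mol. The blind forecast of 3.0 kcal/mol for the gap by which the substituted carbon at nitrogen path would lie below the other, both barriers taken in electronic energy above the separated molecules at ωB97M-V/def2-TZVP//B3LYP-D3(BJ)/def2-SVP in the gas phase, came out 1.8 kcal/mol too large, which counts as a hit.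

Between the two paths, the barrier in electronic energy above the separated molecules at ωB97M-V/def2-TZVP//B3LYP-D3(BJ)/def2-SVP in the gas phase of the substituted carbon at nitrogen path lies 1.2 kcal/mol below that of the substituted carbon at carbon path. The substituted carbon at nitrogen path is favoured over the substituted carbon at carbon path, of the paths computed.

Both transition states contain a ring of five reacting atoms. How far have the two new bonds come at each of them? Bond orders are Wiberg bond orders in the IAO basis, at B3LYP-D3(BJ)/def2-SVP. The optimised structure on the one side has C2-C7 at 2.16 Å and N1-C8 at 2.79 Å at the transition state of the substituted carbon at nitrogen path. C2-C7 stands at 30% of its change in bond order, while N1-C8 stands at 13% of its change in bond order. C2-C7 is further along than N1-C8 at the transition state of the substituted carbon at nitrogen path.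

The rival saddle point shows C2-C8 at 2.34 Å and N1-C7 at 2.44 Å at the transition state of the substituted carbon at carbon path. Here C2-C8 stands at 24% of its change in bond order, and N1-C7 stands at 22% of its change in bond order. For the position of the two saddle points along their paths, the transition state is early in both paths.

Each path ends in its own ring, and the two products can be set side by side: the reaction energy in electronic energy between the separate, relaxed molecules of the two sides at ωB97M-V/def2-TZVP//B3LYP-D3(BJ)/def2-SVP in the gas phase on the substituted carbon at carbon path, -74.0 kcal/mol, is higher than that on the substituted carbon at nitrogen path, -75.6 kcal/mol.

Last comes the second pair of barriers: the barrier in electronic energy above the separated molecules at B3LYP-D3(BJ)/def2-SVP in the gas phase on the substituted carbon at carbon path, 2.6 kcal/mol, is higher than that on the substituted carbon at nitrogen path, 0.9 kcal/mol.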